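Let us put on the board what the forecaster could see, and what not. It had the two drawn structures, `C[C@H:7]([CH:4]=O)/[C:6](N)=[CH:5]/O` and `C/[CH:7]=[C:6](/N)[C@H:5](O)[CH:4]=O`, the list of bonds that change, and the level and medium. It had no number of the calculation.

We read the drawing ourselves. In the reactant, C7 carries a methyl group and the formyl carbon C4, and it is bonded to C6, which bears the amino group. C5 carries the hydroxyl group. Between the two drawings C4-C7 breaks and C5-C4 forms. C5-C6 drops to a single bond, and C6-C7 rises to a double bond. No hydrogen changes its place. The four reacting atoms C4, C7, C6 and C5 make a ring of four at the saddle point.

Now the reasoning from the structures alone. The forecaster pictured the formyl group as an intact unit bridging the two outer carbons of the three-carbon frame. It reasoned that such a shift of a carbon fragment in a single step should be intrinsically difficult. The forecaster thought that the substituents would soften this somewhat, because the carbonyl of the migrating group could take up electron density. It thought, probably mistakenly, that the hydroxyl group would help its carbon to bond to the formyl carbon; it is the amino group that makes C5 nucleophilic. Even so, the barrier was expected to remain high. The forecaster judged the two sides to be alike in stabilisation, so it expected a nearly thermoneutral step. From that it inferred that the transition state should be roughly symmetric and central. Both partial bonds were expected to be stretched to a similar degree, and the forming one was guessed to be a little longer than the breaking one.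

We turn to the geometry that the calculation gives. The saddle point shows lengths of 1.83 Å for C4-C7 and 1.81 Å for C5-C4 at the transition state. A word on definitions, which we need next: by bond order is meant the Wiberg bond order in the IAO basis, by charge the IAO charge, at B3LYP-D3(BJ)/def2-SVP on the data set's geometries. Around the formyl carbon the calculation gives a bond order of 0.60 for C4-C7 at the transition state and a bond order of 0.61 for C5-C4. Within the three-carbon frame it gives a bond order of 1.13 for C5-C6 and a bond order of 1.13 for C6-C7. On how far each has come: C4-C7 has made 38% of its change in bond order, and C5-C4 has made 63% of its change in bond order. On the pair as a whole: the two forming and breaking bonds have made 51% of their change in bond order on average. The charges that the calculation gives are a charge of 0.19 e on C4, a charge of -0.02 e on C5 and a charge of -0.21 e on C7.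

How high does the saddle point stand? For the energies we fix the convention: barriers are counted from the reactant as the data set optimised it on its own; unless something else is named they are given in electronic energy, in the gas phase, at B3LYP-D3/TZVP. The saddle point and the energies, at B3LYP-D3/TZVP, come from the RGD1 data set, which assigned the saddle point to this reaction with a trained classifier and reports no path followed from it at a DFT level; ours, on the data set's geometries, are the bond orders and charges, at B3LYP-D3(BJ)/def2-SVP. The data set lists this step in the opposite direction: the side told here as the reactant is the one that it lists as the product, and the barrier told here is counted from the data set's own energies of the saddle point and of that side. For the shift of the formyl group the calculation gives a barrier in electronic energy at B3LYP-D3/TZVP in the gas phase (above the reactant as the data set optimised it on its own) that comes to 45.7 kcal/mol. For the way back it gives a reverse barrier in electronic energy at B3LYP-D3/TZVP in the gas phase (above the product as the data set optimised it on its own) that comes to 45.8 kcal/mol. Between the two sides it gives a reaction energy of -0.1 kcal/mol in electronic energy at B3LYP-D3/TZVP in the gas phase (between the molecules of the two sides, each as the data set optimised it on its own).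

We go down the list, item by item. On the height: the blind forecast of 38.0 kcal/mol for the barrier in electronic energy at B3LYP-D3/TZVP in the gas phase (above the reactant as the data set optimised it on its own) was 7.7 kcal/mol too low. On the breaking bond: the blind forecast of 2.12 Å for C4-C7 at the transition state was 0.29 Å too long. On the forming bond: the forecast of 2.20 Å for C5-C4 was 0.39 Å too long. On the place of the saddle point between the two sides: the blind forecast that the transition state would be central holds: this is a central transition state.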